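The groups at the reacting atoms can be read off the reaction as drawn: `Fc1ccc([C:7]#[N+:6][O-:5])cc1.Br[C:8]#[CH:1]>>Fc1ccc(-[c:7]2[n:6][o:5][cH:1][c:8]2Br)cc1`.

As drawn, from left to right, this step is a 1,3-dipolar cycloaddition of a nitrile oxide to an alkyne.

What does each molecule bring? The nitrile oxide is a chain of three atoms: C7, N6 and O5. C7 bears a benzene ring with fluorine in the para position to it, and a triple bond joins C7 to N6. N6 carries a formal positive charge, and O5, at the end of the chain, a formal negative one. The alkyne is bromoacetylene: C8 bears bromine, C1 bears hydrogen, and a triple bond joins the two.

Which bonds are new? C7-C8 forms, and O5-C1 forms. The carbon with the benzene ring is joined to the carbon with bromine, and the oxygen to the carbon with hydrogen.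

What becomes of the two triple bonds? C7-N6 and C8-C1 are both drawn as bonds of the five-membered ring of the product, an isoxazole. The product carries no formal charge.

A solvent model enters by single points alone, on the geometries optimised in the gas phase; all barriers rest on electronic energies from B3LYP-D3(BJ)/def2-SVP; as its zero a barrier has the separated molecules.

For this step a barrier of 11.2 kcal/mol in the gas phase stands beside one of 13.0 kcal/mol in a conductor-like polarizable continuum model of acetonitrile, and the shift is +1.8 kcal/mol.

Across the 285 steps counted in this class, a median shift of +2.0 kcal/mol is found, and a span of +1.1 kcal/mol to +2.9 kcal/mol for eight of ten; this step is one of the counted; it lies within that span.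

Should a further step of the class come up, the barrier in the gas phase plus 2.0 kcal/mol serves as the estimate of the one in the conductor-like model of acetonitrile, plus or minus 0.9 kcal/mol (so far does the span reach from its median); no error of a continuum model is in that margin, only the spread of the shift.

For the step at hand, 11.2 kcal/mol plus 2.0 kcal/mol gives 13.2 kcal/mol, while the conductor-like model of acetonitrile gives 13.0 kcal/mol; the two lie 0.2 kcal/mol apart, inside the margin; had nothing been added, 1.8 kcal/mol would lie between the two.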